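On seeing the structures, a forecaster's first thought would be of the two formal charges at the ylide end. The step as drawn is `COC(OC)[CH-:9][S@+:3](C)[CH2:6][CH:1]=[CH2:2]>>COC(OC)[C@@H:9]([CH2:2][CH:1]=[CH2:6])[S:3]C`. On the left, C9 carries the negative charge and S3, bonded to it, carries the positive one, while the product on the right carries neither. C9 also bears the dimethoxymethyl group, and S3 bears a methyl group. The allyl fragment runs from C6, bonded to S3, through C1 to the terminal carbon C2, and it has no substituent. The step drawn here, read from left to right, is a [2,3]-sigmatropic rearrangement of an allylic sulfonium or ammonium ylide. Across the step, C2-C9 forms, C6-S3 breaks, C1-C6 rises to a double bond and C2-C1 drops to a single bond. Sulfur stays attached to C9 in the product.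

The forecaster reasoned that the neutral product would quench the charge separation of the reactant. The step should therefore be strongly exothermic. The forecaster reasoned that the acetal group would stabilise the carbanion only weakly. That ylide should be fairly reactive. The unsubstituted allyl fragment should add no conjugation to lower the barrier. The forecaster judged that nothing in the substituents would raise the barrier either, and it settled on a single figure for the climb. Because the step should run strongly downhill, the transition state was expected to be early. The forecaster pictured the forming bond C2-C9 as still long at that point. It pictured the breaking bond C6-S3 as stretched from its normal allylic length, and it assigned a distance to each of the two.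

The calculation takes up the breaking bond next. The optimised reactant has a C6-S3 distance of 1.94 Å at the reactant end of the path. The saddle point of the path shows a C6-S3 distance of 2.32 Å at the transition state. The forecast of 2.35 Å for C6-S3 was 0.03 Å too long, which counts as a hit. The new bond appears in the optimised product with a C2-C9 distance of 1.53 Å at the product end of the path. The saddle point has a C2-C9 distance of 2.74 Å at the transition state. The forecast of 2.30 Å for C2-C9 was 0.44 Å too short.

By bond order is meant the Wiberg bond order in the IAO basis, by charge the IAO charge, at B3LYP-D3(BJ)/def2-SVP. The optimised saddle point carries a bond order of 0.21 for C2-C9 at the transition state and a bond order of 0.41 for C6-S3. Within the allyl fragment it carries a bond order of 1.32 for C1-C6 and a bond order of 1.67 for C2-C1. On the ylide atoms, the path starts with C9 with a charge of -0.64 e at the reactant end of the path and S3 with a charge of 0.71 e. Next come C9 with a charge of -0.50 e at the transition state and S3 with a charge of 0.52 e. The question now is how far along the path the saddle point lies. C2-C9 has made 19% of its change in bond order, and C6-S3 has made 43% of its change in bond order. At the transition state, C2-C9 is less advanced than C6-S3. The two bonds show a synchronicity of 0.60 at the transition state. On average the two forming and breaking bonds stand at 31% of their change in bond order at the transition state. The blind forecast that the transition state would be early holds: the transition state is early.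

The energies remain. Energies are given in electronic energy at ωB97M-V/def2-TZVP//B3LYP-D3(BJ)/def2-SVP in the gas phase, unless something else is named, and a barrier is counted from the minimum at the reactant end of the path. The overall step comes out at a -47.2 kcal/mol reaction energy in electronic energy between the minima at the two ends of the path at ωB97M-V/def2-TZVP//B3LYP-D3(BJ)/def2-SVP in the gas phase. The surrounding medium comes next. Going from the gas phase to a conductor-like polarizable continuum model of acetonitrile at B3LYP-D3(BJ)/def2-SVP, in electronic energy, moves the barrier, counted from the reactant at its lowest located minimum, by 0.5 kcal/mol, which counts as about the same. Going from the gas phase to a conductor-like polarizable continuum model of toluene at B3LYP-D3(BJ)/def2-SVP, in electronic energy, moves the barrier, counted from the reactant at its lowest located minimum, by 0.2 kcal/mol, which counts as about the same. The last question is the height of the climb across several functionals. With the saddle point and the minima on both sides kept as optimised at B3LYP-D3(BJ)/def2-SVP, the barrier in electronic energy above the minimum at the reactant end of the path in the gas phase comes to 4.5 kcal/mol at B3LYP-D3(BJ)/def2-SVP, 5.5 kcal/mol at B3LYP/6-31G(d), 8.3 kcal/mol at M06-2X/6-31G(d), 9.4 kcal/mol at ωB97X-D/6-311+G(d,p) and 11.5 kcal/mol at ωB97M-V/def2-TZVP. The blind forecast of 15.0 kcal/mol for the barrier in electronic energy above the minimum at the reactant end of the path at ωB97M-V/def2-TZVP//B3LYP-D3(BJ)/def2-SVP in the gas phase was 3.5 kcal/mol too high.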